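You start with the reactant, `C[c:5]1[n:4][c:8](C)[n:6](O)[cH:1]1`, and you ask what sits on or next to the reacting atoms: a methyl group on C5, a second methyl group on C8, a hydroxy group on N6, one hydrogen on C1, and a bare N4 in the ring. The product is `C[C:5]1(/[CH:1]=[N:6]/O)[N:4]=[C:8]1C`. The steps of one class all share one pattern of changing bonds between the same elements; in this step a carbon-carbon bond forms, an aromatic carbon-nitrogen bond breaks, two aromatic carbon-nitrogen bonds become double bonds, an aromatic carbon-carbon bond becomes a single bond and an aromatic carbon-nitrogen bond becomes a single bond; the members are steps that start from one molecule, taken from two public data sets and computed anew. Of a structure only the changing bonds, and which of them have an atom in common, decide on membership; 9 non-hydrogen atoms is the largest member's size.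

What is the reactant, then? It is an imidazole, a five-membered ring with N4 and N6 as its two nitrogens, C8 between them, and C1 and C5 joined to each other. Which bond is lost? N6-C8 breaks, and the ring opens there. Which bond is new? C8-C5 forms, joining the two carbons that carry the methyl groups, both of them neighbours of N4. And the other four bonds? C5-C1 drops to a single bond, C5-N4 drops to a single bond, N6-C1 rises to a double bond, and C8-N4 rises to a double bond. What is new in the product? A three-membered ring of C5, N4 and C8, and on C5 an oxime side chain running through C1 to N6. C5 now carries that chain beside its methyl group, C1 a hydrogen, and N6 the hydroxy group.

One level throughout, B3LYP-D3(BJ)/def2-SVP, gas phase, geometries and harmonic frequencies included; in this class one molecule passes through the saddle point; each barrier is taken from the minimum at the reactant end of the path. The zero-point energy is the vibrational energy left at absolute zero; the saddle point's share less the starting point's is added to the electronic barrier. This step's barrier goes from 89.0 kcal/mol in electronic energy to 85.7 kcal/mol with zero-point energy: by -3.3 kcal/mol. The class is counted over 51 steps: their median correction is -3.8 kcal/mol, and four in five of them fall between -4.5 kcal/mol and -3.1 kcal/mol; the step told here lies inside that range. With 3.8 kcal/mol taken off, the electronic barrier met the barrier with zero-point energy within 0.7 kcal/mol in at least four of five counted steps; the same serves for a further step of the class. What the median correction gives here, 85.2 kcal/mol, misses the computed 85.7 kcal/mol by 0.5 kcal/mol: inside the margin.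

How often such an estimate holds was counted on some computed cases of the class; for further cases it may hold less often.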